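`N#CC[N:9]=[N+:8]=[N-:3].CO/[CH:4]=[CH:2]\C>>CO[C@H:4]1[N:9](CC#N)[N:8]=[N:3][C@H:2]1C`

`N#CC[N:9]=[N+:8]=[N-:3].CC/[CH:4]=[CH:2]\C>>CC[C@@H:4]1[N:9](CC#N)[N:8]=[N:3][C@@H:2]1C`

The two reactions shown share their class: either one, taken from left to right as drawn, is a 1,3-dipolar cycloaddition of an azide to an alkene.

In the methoxy member and the ethyl member alike, the left-hand side holds the same azide, with the nitrogen chain N9, N8, N3 and a cyanomethyl group on N9, beside an alkene whose double bond joins C4 to C2 and whose C2 carries a methyl group. The right-hand side of each member is one molecule, built on a five-membered ring of C4, N9, N8, N3 and C2. Two bonds stand there that the left-hand side lacks: N9-C4 forms, and N3-C2 forms. Neither member has a bond that is gone outright. C4-C2 drops to a single bond, and N9-N8 drops to a single bond. The formal charges drawn on N8 and N3 have no counterpart on the right-hand side. One group separates the two members: C4 bears a methoxy group, attached through oxygen, in the methoxy member, and an ethyl group, attached through its methylene carbon, in the ethyl member. On the left-hand side that group stands on an alkene carbon; on the right-hand side it stands on a ring carbon bonded to N9 and C2. In either case it sits directly on an atom whose bonds change.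

At neither level is a structure relaxed again: reactants and products stand as optimised at B3LYP-D3(BJ)/def2-SVP; the reaction energies compared are electronic ones, for the gas phase; either member's reaction energy is a difference between the separate, relaxed molecules of the two sides: right-hand side less left-hand side; which member has the lower, that is the more negative, reaction energy is said only for differences above 1.0 kcal/mol.

The reaction energies at B3LYP-D3(BJ)/def2-SVP are -33.5 kcal/mol (the methoxy member) and -32.4 kcal/mol (the ethyl member): the methoxy member is lower in reaction energy by 1.1 kcal/mol.

At B3LYP-D3(BJ)/def2-TZVP the methoxy member shows a reaction energy of -26.7 kcal/mol, the ethyl member one of -26.1 kcal/mol, 0.6 kcal/mol from each other: no lower member is named.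

Run the ethyl member's reaction forwards and the methoxy member's backwards, on paper: the energy of that exchange is the ethyl member's reaction energy less the methoxy member's.

Putting B3LYP-D3(BJ)/def2-TZVP in place of B3LYP-D3(BJ)/def2-SVP shifts the methoxy member's reaction energy by +6.8 kcal/mol and the ethyl member's by +6.3 kcal/mol; the difference reads +1.1 kcal/mol at B3LYP-D3(BJ)/def2-SVP and +0.6 kcal/mol at B3LYP-D3(BJ)/def2-TZVP and so changes by 0.5 kcal/mol.

For this class the count runs over 490 pairs, which draw on 505 reactions: the median shift of a reaction energy is 6.8 kcal/mol in size, the median change of a difference 0.4 kcal/mol; eight in ten differences change by 0.9 kcal/mol or less; a lower member can be named at B3LYP-D3(BJ)/def2-SVP in 350 pairs: at B3LYP-D3(BJ)/def2-TZVP the same member is lower in 299, the other in 1, and the call is too close in 50; this pair was itself counted.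

For one more pair from the class, the difference at B3LYP-D3(BJ)/def2-SVP serves as the estimate at B3LYP-D3(BJ)/def2-TZVP, to within 0.9 kcal/mol eight times out of ten; the ranking is kept in 299 of 350 ranked pairs; single reaction energies are shifted at least twice as much, 6.8 kcal/mol against 0.4 kcal/mol in the median; whether either level is right in itself, these counts do not say.

Carried over unchanged, this pair's difference would be off by 0.5 kcal/mol, within the 0.9 kcal/mol allowed; and a ranking is possible at B3LYP-D3(BJ)/def2-SVP (the methoxy member lower) but not at B3LYP-D3(BJ)/def2-TZVP.

How often such an estimate holds was counted on some computed cases of the class; for further cases it may hold less often.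

On the same geometries the more reliable ωB97M-V/def2-TZVP gives reaction energies of -37.2 kcal/mol for the methoxy member and -36.3 kcal/mol for the ethyl member.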